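The structures of `c1ccc(-[c:8]2[n:7][cH:4][cH:5][n:3][n:1]2)cc1.C1[CH:10]=[CH:11]1>>c1ccc([C@@:8]23[N:7]=[CH:4][C@@H:5]([N:3]=[N:1]2)[C@@H:11]2C[C@H:10]32)cc1` place a phenyl group on C8, and C8 stands between N1 and N7. C5 carries a hydrogen and stands between N3 and C4. C10 and C11 are the two doubly bonded carbons of the cyclopropene, and each carries a hydrogen. The left-hand partner has a ring of six atoms, three of them nitrogen. The new bonds are C8-C10 and C5-C11. In the drawn product C10-C11 drops to a single bond, N1-N3 rises to a double bond and N7-C4 rises to a double bond.

The step drawn here, read from left to right, is a Diels-Alder reaction of an azine with an alkene.

What should one look for in these structures? The forecaster argued that the phenyl group and the two flanking nitrogens would make C8 the less willing site. It expected C5 to be the natural site of approach for the alkene and C5-C11 to change before C8-C10. The forecaster concluded that a simple hydrocarbon partner would form no intermediate and that the path would run in one stage. The forecaster reasoned that the driving force would be large and that the transition state would therefore come early. The forecaster judged that the empty orbital of the nitrogen-rich ring should make the climb easy, while the phenyl group should add a cost at C8.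

From here on, energies are given in electronic energy at B3LYP-D3(BJ)/def2-SVP in the gas phase, unless something else is named, and a barrier is counted from the complex of the two partners. By bond order is meant the Wiberg bond order in the IAO basis.

Where does the transition state lie? The transition state lies at 43% of the stretch of the path in which the bonds change. The atoms to watch there are C8, C10, C5 and C11: at 43% of the stretch of the path in which the bonds change the electronic energy at B3LYP-D3(BJ)/def2-SVP in the gas phase is 13.6 kcal/mol above the complex of the two partners, with C8-C10 at 2.29 Å (bond order 0.27), C5-C11 at 2.17 Å (0.34). Concerning the position of this transition state, the blind forecast that the transition state would be early holds: the two forming bonds have made 32% of their change in bond order at the transition state, on average: by that measure (under 40% early, over 60% late) it is early; where it lies on the way, in per cent of the stretch, is another measure.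

How high is the barrier? The calculation gives a barrier in electronic energy above the complex of the two partners at ωB97M-V/def2-TZVP//B3LYP-D3(BJ)/def2-SVP in the gas phase that comes to 15.2 kcal/mol. Beside it stands a barrier in electronic energy above the complex of the two partners at B3LYP-D3(BJ)/def2-SVP in the gas phase that comes to 13.6 kcal/mol. The blind forecast of 13.0 kcal/mol for the barrier in electronic energy above the complex of the two partners at B3LYP-D3(BJ)/def2-SVP in the gas phase came out 0.6 kcal/mol too low, which counts as a hit.

Do the two new bonds change together or one after the other? C5-C11 is half changed at 53% of the stretch of the path in which the bonds change, and C8-C10 is half changed at 60% of that stretch. The blind forecast that C5-C11 would change before C8-C10 along the path has the numbers leaning in its favour: they put C5-C11 ahead, though not by enough on every measure for a firm call. Regarding the shape of the path, the forecast that the path would run in one stage holds: along the path the bonds change in one stage.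

And where do C8-C10 and C5-C11 stand towards the close of the stretch? At 98% of the stretch of the path in which the bonds change the electronic energy at B3LYP-D3(BJ)/def2-SVP in the gas phase is 21.9 kcal/mol below the complex of the two partners, with C8-C10 at 1.70 Å (bond order 0.86), C5-C11 at 1.59 Å (0.92).

At 98% of that stretch the path is not yet at its end: the energy there lies 5.6 kcal/mol above the minimum at the product end of the path. The step has a reaction energy in electronic energy between the minima at the two ends of the path at B3LYP-D3(BJ)/def2-SVP in the gas phase that comes to -27.5 kcal/mol. This step's reaction energy is better taken from ωB97M-V/def2-TZVP, which on the same geometries gives -34.6 kcal/mol.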